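Which bonds change, and between which labelled atoms, when a methyl-bearing tetrazine meets vinyl methyl carbonate? On the reacting atoms of `C[c:4]1[n:7][n:3][cH:2][n:5][n:10]1.COC(=O)O[CH:11]=[CH2:6]>>COC(=O)O[C@H:11]1[C@H:2]2[N:3]=[N:7][C@:4](C)([N:10]=[N:5]2)[CH2:6]1`, C4 bears a methyl group, C2 a hydrogen, C11 a hydrogen and the oxygen of the carbonate group, and C6 two hydrogens. As drawn, from left to right, this step is a Diels-Alder reaction of an azine with an alkene.

The azine `C[c:4]1[n:7][n:3][cH:2][n:5][n:10]1` is a six-membered ring of two carbons and four nitrogens. C4 and C2 stand opposite each other in it; C4 is flanked by N7 and N10, and C2 by N3 and N5. N7 is bonded to N3, and N10 to N5. The alkene `[CH2:6]=[CH:11]OC(=O)OC` has its double bond between C6 and C11. At C11, an oxygen links the vinyl unit to the carbonyl carbon of the carbonate, whose other oxygen carries a methyl group.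

The two alkene carbons bond to the two opposite ring carbons. C4-C6 forms at the methyl-bearing carbon, and C2-C11 forms at the ring carbon with the hydrogen. C6-C11 drops to a single bond. In the ring, C4-N7, C4-N10, N3-C2 and N5-C2 drop to single bonds, and N7-N3 and N10-N5 rise to double bonds. All four nitrogens stay in place in this step as drawn.

The product `COC(=O)O[C@@H:11]1[CH2:6][C@:4]2(C)[N:7]=[N:3][C@H:2]1[N:5]=[N:10]2` is a bicycle of eight ring atoms: C2 and C4 are its bridgeheads, joined by three bridges of two atoms each, namely N3 and N7, N5 and N10, and C11 and C6. C4 keeps its methyl group and C2 its hydrogen, C11 holds the carbonate oxygen and a hydrogen, and C6 is a methylene group.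

Counted from the separated molecules; in this class two molecules meet at the saddle point; all at B3LYP-D3(BJ)/def2-SVP in the gas phase, the geometries and harmonic frequencies too. The energy that vibrations keep at absolute zero, the zero-point energy, differs between starting point and saddle point: that difference is added. A correction of +1.9 kcal/mol leads from 10.6 kcal/mol in electronic energy to 12.5 kcal/mol with zero-point energy. 223 reactions of the class are counted: their median correction is +1.8 kcal/mol, and four of five run from +1.5 kcal/mol to +2.1 kcal/mol. For a further reaction of the class: its electronic barrier plus 1.8 kcal/mol, margin 0.3 kcal/mol: enough in at least four of five counted reactions. Here: 10.6 kcal/mol plus 1.8 kcal/mol makes 12.4 kcal/mol, against 12.5 kcal/mol computed: 0.1 kcal/mol apart, inside the margin.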